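In `C[N:5]([O:2][CH:7](C)C)[C:1](=O)O>>C[N+:5]([O-:2])([C:1](=O)O)[CH:7](C)C`, the bond that has to form is C7-N5 and the bond that has to break is C7-O2. The steps of one class all share one pattern of changing bonds between the same elements; in this step a carbon-nitrogen bond forms and a carbon-oxygen bond breaks; the members are steps that start from one molecule, taken from two public data sets and computed anew. The sorting looks at the changing bonds and at which of them share an atom, at nothing beyond in the molecule; the members hold up to 10 non-hydrogen atoms.

What is the starting molecule? `C[CH:7](C)[O:2][N:5](C)[C:1](=O)O` is an open-chain carbamic acid. Its nitrogen, N5, bears three groups: a methyl group, the carbon C1 of the acid group, and the oxygen O2. C1 also carries a carbonyl oxygen and a hydroxyl group.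

What sits at the reacting atoms? O2 has two neighbours, N5 and C7, and links the nitrogen to an isopropyl group. C7 is the branching carbon of that group: it carries two methyl groups and one hydrogen as well as O2. C7 and N5 share O2 as their common neighbour, so the new bond joins the two neighbours of O2.

What is new in the product? In `C[CH:7](C)[N+:5](C)([O-:2])[C:1](=O)O` the isopropyl group stands on N5 through the new C7-N5 bond. N5 now bears four groups, the methyl group, C7, C1 and O2, and a formal positive charge. O2 has N5 as its only neighbour and bears a formal negative charge. The product is an amine oxide.

Both barriers are electronic energies in the gas phase, counted from the minimum at the reactant end of the path, on geometries from B3LYP-D3(BJ)/def2-SVP. Between M06-2X/def2-TZVP and ωB97M-V/def2-TZVP this step's barrier moves by -2.9 kcal/mol: from 80.6 kcal/mol to 77.7 kcal/mol. Eight of ten of the 120 steps of its class computed alike show a move between -3.1 kcal/mol and -0.2 kcal/mol, with a median of -2.3 kcal/mol: this step lies inside that span. For a next step of this class computed alike, add the class's median to its barrier at M06-2X/def2-TZVP and allow 2.1 kcal/mol either way for the barrier at ωB97M-V/def2-TZVP: it held in eight of ten or more of these steps. If nothing is added, this step's barrier at M06-2X/def2-TZVP is 2.9 kcal/mol off the one at ωB97M-V/def2-TZVP; once the median is added the distance is 0.6 kcal/mol (the sum: 78.3 kcal/mol): within the allowance. The 120 steps counted include this step.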